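What changes between the two sides of this step, and what margin should I keep when I carry its numbers to a further step of the same class?

Start with what the drawing puts at the reacting atoms: `[N-:9]=[N+:3]=[O:1].CC(=O)O[C:4]1=[CH:5]CCCC1>>CC(=O)O[C@:4]12CCCC[C@H:5]1[O:1][N:3]=[N:9]2`. As drawn, from left to right, this step is a 1,3-dipolar cycloaddition of nitrous oxide to an alkene.

On the left stand two molecules. Nitrous oxide is an open chain of three atoms with N3 at the centre: N9 at one end carries the formal negative charge, N3 carries the formal positive charge, and O1 is the other end. Its partner is cyclohexenyl acetate, a six-membered carbon ring with a double bond between C4 and C5. C4 carries the acetoxy group through the single-bonded oxygen of the ester, and C5 carries one hydrogen. Each of these two carbons also has a ring methylene as a neighbour.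

On the right stands one molecule, a fused bicycle. Its new five-membered ring runs through O1, N3, N9, C4 and C5, and it shares the C4-C5 edge with the carbon ring. Two bonds are new: O1-C5 forms, and N9-C4 forms. C4-C5 drops to a single bond, and O1-N3 drops to a single bond. The two formal charges are gone. In the product C4 holds the acetoxy group beside N9, and C5 holds its hydrogen beside O1; both carbons are drawn as stereocentres.

One set of geometries, optimised at B3LYP-D3(BJ)/def2-SVP, serves both levels; a reaction energy is the difference between the separate, relaxed molecules of the two sides; all energies are electronic energies in the gas phase. This step's reaction energy is -6.7 kcal/mol at B3LYP-D3(BJ)/def2-SVP and -11.7 kcal/mol at ωB97M-V/def2-TZVP: the reaction energy shifts by -5.0 kcal/mol. Among the 152 steps counted for this class, the median shift is -5.0 kcal/mol and eight of ten fall between -6.2 kcal/mol and -3.9 kcal/mol; this step, one of those counted, lies inside that span. On a further step of the class, the reaction energy at ωB97M-V/def2-TZVP is estimated as the one at B3LYP-D3(BJ)/def2-SVP less 5.0 kcal/mol, usually to within 1.2 kcal/mol, as far as that span reaches from the median; such a margin covers the move from one level to the other and says nothing of the error left at the second. On this step -6.7 kcal/mol less 5.0 kcal/mol gives -11.7 kcal/mol, which is the value computed at ωB97M-V/def2-TZVP to the tenth.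

How often such an estimate holds was counted on some computed cases of the class; for further cases it may hold less often.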